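In `CC(=O)c1ccc([C:4]2=[CH:5][O:7][C:8]2(C)C)cc1>>CC(=O)c1ccc([C:4]([CH:5]=[O:7])=[C:8](C)C)cc1`, the bond to be broken is O7-C8; O7-C5 and C4-C8 each have to rise to a double bond, and C5-C4 has to drop to a single bond. The step drawn here, read from left to right, is a four-electron ring opening of a 2H-oxete. The reactant, `CC(=O)c1ccc([C:4]2=[CH:5][O:7][C:8]2(C)C)cc1`, holds a four-membered ring of three carbons and one oxygen, with one double bond in it. Round that ring, C4 carries the double bond to C5, C5 is linked to O7, O7 to C8, and C8 back to C4. C5 bears one hydrogen beyond its ring partners. C8 bears two methyl groups. C4 bears a benzene ring, and an acetyl group stands para to C4 on that benzene ring. In the product, `CC(=O)c1ccc([C:4]([CH:5]=[O:7])=[C:8](C)C)cc1`, O7 has C5 as its one partner, and C5 with its hydrogen is an aldehyde carbon. C4 stands at a branch point with three carbon partners: C5, C8 and the benzene ring. C8 has C4 and its two methyl groups as partners. Reactant and product are neutral isomers, and the product carries the ketone of the acetyl group as a second carbonyl beside the aldehyde. The structures are the gas-phase ones throughout, and a solvent model is laid on them in single-point calculations; the zero of every barrier is the reactant at its lowest located minimum; one level serves throughout, B3LYP-D3(BJ)/def2-SVP, and the energies are electronic. For this step a barrier of 21.6 kcal/mol in a conductor-like polarizable continuum model of acetonitrile stands beside one of 21.7 kcal/mol in the SMD (solvation model based on density) continuum model of acetonitrile; the shift with the change of model is +0.1 kcal/mol. Among the steps counted for the class, 318 in all, eight of ten shifts lie from +0.1 kcal/mol to +0.5 kcal/mol, around a median of +0.3 kcal/mol; this step is one of the counted; it lies at the lower edge of that span. Should a further step of the class come up, add 0.3 kcal/mol to the value in the conductor-like model of acetonitrile, and the result estimates that step's barrier in the SMD model of acetonitrile, in most cases within 0.2 kcal/mol (so far does the span reach from its median); that margin is on the change of model alone; more than half of the median shift is margin here (0.2 kcal/mol of 0.3 kcal/mol): the direction carries to a further step, the size much less so. Taking this step as the case, 21.6 kcal/mol plus 0.3 kcal/mol is 21.9 kcal/mol; in the SMD model of acetonitrile the calculation finds 21.7 kcal/mol; the two lie 0.2 kcal/mol apart, inside the margin; with nothing added the gap would be 0.1 kcal/mol: on this step the rule does worse than leaving the barrier as it is.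

How often such an estimate holds was counted on some computed cases of the class; for further cases it may hold less often.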